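Take the ring on the left of `C[C:6]1=[CH:2][CH2:5][S:4](=O)(=O)[C@@H:7]1C>>C/[C:6]([CH:2]=[CH2:5])=[CH:7]\C.O=[S:4]=O`. It has five members, and sulfur sits in it as a sulfone, with two oxo groups on S4. The carbons bound to S4 are different. C5 is a plain methylene with nothing on it but its two hydrogens, and C7 carries one hydrogen and a methyl group and is the ring's one stereocentre. Each of these carbons stands next to one end of the ring double bond: C5 is joined to C2, and C7 is joined to C6. C2 carries one hydrogen, and C6 bears the second methyl group.

Now count what has to change to reach the right-hand side. Sulfur ends up holding its two oxygens and no carbon, so it has to let go of both neighbours: C5-S4 breaks and C7-S4 breaks. The four carbons stay linked as an open chain running C5, C2, C6, C7. Their bonding has to be redrawn. C5-C2 rises to a double bond, C6-C7 rises to a double bond, and C2-C6 drops to a single bond. The products are the diene `[CH2:5]=[CH:2]/[C:6](C)=[CH:7]/C` and sulfur dioxide, `O=S=O`. As drawn, the diene has a bare methylene end at C5, a methyl group on the inner carbon C6 and a methyl group on the end carbon C7, and the stereocentre at C7 is gone. The methyl on C7 and the C2-C5 vinyl arm stand on opposite sides of the C6-C7 double bond. For anyone who makes dienes, the ring is this diene with sulfur dioxide tied across its two ends. What remains to ask is how high the barrier to losing that sulfur dioxide is.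

No structure was relaxed in a solvent: each number there rests on single points at the gas-phase geometries and is set against the gas phase; energies are electronic, at B3LYP-D3(BJ)/def2-SVP, the barrier counted from the minimum at the reactant end of the path; 0.5 kcal/mol or less counts as about the same. For this step the calculation gives a barrier of 19.8 kcal/mol in the gas phase. In acetonitrile the conductor-like model raises the barrier by 0.9 kcal/mol and SMD raises it by 0.9 kcal/mol. In toluene the conductor-like model raises the barrier by 0.6 kcal/mol and SMD raises it by 0.5 kcal/mol: the second counts as about the same as in the gas phase. Acetonitrile and toluene leave the barrier about where the other does, 0.3 kcal/mol apart, both in the conductor-like model. By charge is meant the IAO charge. The labelled atoms, as drawn, are the sulfur S4 and the carbons C5, C2, C6 and C7, where C5-S4 and C7-S4 break, C5-C2 rises to a double bond, C6-C7 rises to a double bond, and C2-C6 drops to a single bond. The labelled atoms bear 0.61 e less charge, whatever its sign, at the transition state than at the reactant end of the path. Of every 100 steps computed alike whose labelled atoms bear over 0.10 e less charge, signs aside, at the transition state, acetonitrile in the conductor-like model lowers the barrier in 31, leaves it about the same in 37 and raises it in 32: this step is one of the 32 with the higher barrier; in SMD acetonitrile raises this step's barrier. On the same geometries the more reliable ωB97M-V/def2-TZVP gives this step a gas-phase barrier of 33.4 kcal/mol.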